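Start with the two molecules as drawn. The diene `[CH2:1]=[CH:9][C:6](=[CH2:4])C` carries a methyl group on C6, an inner carbon of its chain; its two ends, C1 and C4, are both methylene groups, and C9 bears only a hydrogen. The partner `O=C1C=CC(=O)[C:7](F)=[CH:8]1` is a six-membered ring with two carbonyl groups. The double bond that reacts is C7-C8. C7 bears the fluorine and sits next to one carbonyl carbon. C8 bears a hydrogen and sits next to the other carbonyl carbon.

Which bonds must change? In the product `C[C:6]1=[CH:9][CH2:1][C@:7]2(F)C(=O)C=CC(=O)[C@@H:8]2[CH2:4]1`, C1 is joined to C7 and C4 to C8, so two bonds form: C1-C7 is a new bond, and C4-C8 is a new bond. C9-C6 rises to a double bond. C1-C9 drops to a single bond, C6-C4 drops to a single bond, and C7-C8 drops to a single bond. The methyl group ends up on the new double bond, and the fluorine on a carbon shared by two rings.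

What does the saddle point look like? There the reacting atoms form a ring of six atoms, and the arrangement is exo. This structure and the minima on both sides were optimised at B3LYP-D3(BJ)/def2-SVP in the gas phase; every other level named below is a single point on those geometries.

How high is the barrier at the level of the geometries? One convention comes before any energy: energies are given in electronic energy at B3LYP-D3(BJ)/def2-SVP in the gas phase, unless something else is named, and a barrier is counted from the separated molecules. For this step the optimisation leads to a barrier in electronic energy above the separated molecules at B3LYP-D3(BJ)/def2-SVP in the gas phase that comes to 11.2 kcal/mol.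

What do the other levels give for the same saddle point? Taking the levels by their names, one obtains a barrier in electronic energy above the separated molecules at B3LYP/6-31G(d)//B3LYP-D3(BJ)/def2-SVP in the gas phase that comes to 21.9 kcal/mol. With the other basis set comes a barrier in electronic energy above the separated molecules at B3LYP/def2-SVP//B3LYP-D3(BJ)/def2-SVP in the gas phase that comes to 22.1 kcal/mol. The next entry is a barrier in electronic energy above the separated molecules at B3LYP-D3(BJ)/6-31G(d)//B3LYP-D3(BJ)/def2-SVP in the gas phase that comes to 11.0 kcal/mol. Then there is a barrier in electronic energy above the separated molecules at B3LYP-D3(BJ)/def2-TZVP//B3LYP-D3(BJ)/def2-SVP in the gas phase that comes to 14.6 kcal/mol. The remaining level yields a barrier in electronic energy above the separated molecules at M06-2X/6-31G(d)//B3LYP-D3(BJ)/def2-SVP in the gas phase that comes to 14.2 kcal/mol.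

How much energy does the ring closure set free? The calculation finds a reaction energy of -45.1 kcal/mol in electronic energy between the separate, relaxed molecules of the two sides at B3LYP-D3(BJ)/def2-SVP in the gas phase. Among the single points there are a reaction energy of -34.8 kcal/mol in electronic energy between the separate, relaxed molecules of the two sides at B3LYP/6-31G(d)//B3LYP-D3(BJ)/def2-SVP in the gas phase and a reaction energy of -36.7 kcal/mol in electronic energy between the separate, relaxed molecules of the two sides at B3LYP-D3(BJ)/def2-TZVP//B3LYP-D3(BJ)/def2-SVP in the gas phase.

How do the barriers stand against the level of the geometries? The levels are taken in the same order. In electronic energy in the gas phase, the change from B3LYP-D3(BJ)/def2-SVP to B3LYP/6-31G(d)//B3LYP-D3(BJ)/def2-SVP raises the barrier, counted from the separated molecules, by 10.7 kcal/mol. In electronic energy in the gas phase, the change from B3LYP-D3(BJ)/def2-SVP to B3LYP/def2-SVP//B3LYP-D3(BJ)/def2-SVP raises the barrier, counted from the separated molecules, by 10.9 kcal/mol. In electronic energy in the gas phase, the change from B3LYP-D3(BJ)/def2-SVP to B3LYP-D3(BJ)/6-31G(d)//B3LYP-D3(BJ)/def2-SVP moves the barrier, counted from the separated molecules, by 0.2 kcal/mol, which counts as about the same. In electronic energy in the gas phase, the change from B3LYP-D3(BJ)/def2-SVP to B3LYP-D3(BJ)/def2-TZVP//B3LYP-D3(BJ)/def2-SVP raises the barrier, counted from the separated molecules, by 3.4 kcal/mol. In electronic energy in the gas phase, the change from B3LYP-D3(BJ)/def2-SVP to M06-2X/6-31G(d)//B3LYP-D3(BJ)/def2-SVP raises the barrier, counted from the separated molecules, by 3.0 kcal/mol. Outside that comparison, for steps of this kind the more reliable ωB97M-V/def2-TZVP puts the reaction energy about 10 kcal/mol lower than B3LYP-D3(BJ)/def2-TZVP does, which would make it about -47 kcal/mol for this step. ωB97M-V/def2-TZVP also gives this step a barrier of 17.7 kcal/mol.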